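Look at the groups on and next to the reacting atoms in this reaction: `FC(F)(F)[C:3]#[N+:4][S-:9].C1C[C:5](=[O:1])CCO1>>FC(F)(F)[C:3]1=[N:4][S:9][O:1][C:5]12CCOCC2`. The step drawn here, read from left to right, is a 1,3-dipolar cycloaddition of a nitrile sulfide to a carbonyl group. This way round is one of two ways in which these two partners could add; calculation alone does not settle which way such partners take in an experiment.

What is the first molecule? It is a chain of three atoms, C3, N4 and S9, with a trifluoromethyl group on C3. C3-N4 is drawn as a triple bond, N4 bears the formal positive charge and S9 the formal negative one. And the second molecule? It is a six-membered ring ketone with the carbonyl carbon C5 double-bonded to O1. Each way round the ring, two methylene groups separate C5 from the ring oxygen.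

Which bonds change? C3-C5 forms between the nitrile carbon and the carbonyl carbon, and S9-O1 forms between the sulfur and the carbonyl oxygen. C5-O1 drops to a single bond, and C3-N4 drops to a double bond. What do you have in the product? You have a new five-membered ring of C3, N4, S9, O1 and C5, and the product carries no formal charges. C5 belongs to both rings of the product, as a spiro centre.

The level is B3LYP-D3(BJ)/def2-SVP throughout, and the kind of energy is electronic; every barrier is taken from the separated molecules; every structure stays as optimised in the gas phase; a solvent model changes the energy alone. For this step a barrier of 12.2 kcal/mol in the gas phase stands beside one of 13.8 kcal/mol in a conductor-like polarizable continuum model of toluene, and the shift is +1.6 kcal/mol. Taking the 52 counted steps of the class together, the barrier shifts by a median of +1.9 kcal/mol, in eight of ten steps by +1.2 kcal/mol to +2.7 kcal/mol; this step, itself not counted, lies within that span; such counts kept out most steps for which a remark of their own is given, as one is above. For a further step that belongs to this class, the barrier in the conductor-like model of toluene is estimated as the one in the gas phase plus 1.9 kcal/mol, the margin being 0.8 kcal/mol (so far does the span reach from its median); such a margin leaves the continuum model's own error aside. Carried out on this step, the rule gives 12.2 kcal/mol plus 1.9 kcal/mol, that is 14.1 kcal/mol; the calculation in the conductor-like model of toluene gives 13.8 kcal/mol; the two lie 0.3 kcal/mol apart, inside the margin; with nothing added the gap would be 1.6 kcal/mol.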